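`Fc1c(F)c(F)c([N:1]=[N+:4]=[N-:6])c(F)c1F.Fc1cc(F)cc([C:5]#[N:3])c1`

The azide nitrogen N1 sits directly on a benzene ring with five fluorine atoms, and the cyano carbon C5 sits on a benzene ring with two fluorine atoms. N4 and N6 continue the azide chain from N1, and N3 is the nitrogen of the cyano group. As drawn: `Fc1c(F)c(F)c([N:1]=[N+:4]=[N-:6])c(F)c1F.Fc1cc(F)cc([C:5]#[N:3])c1>>Fc1cc(F)cc(-[c:5]2[n:1](-c3c(F)c(F)c(F)c(F)c3F)[n:4][n:6][n:3]2)c1`

As drawn, from left to right, this step is a 1,3-dipolar cycloaddition of an organic azide to a cyano group.

The product is drawn with a new ring of five atoms, four of them nitrogen. The drawing also tells us what has to be made: N1-C5 and N6-N3 are the two new bonds.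

A chemist planning this step will ask how high the barrier is. But counted from where? And what happens to the figure when another method is used on the same geometries?

To put a number on it, energies are given in electronic energy at ωB97M-V/def2-TZVP//B3LYP-D3(BJ)/def2-SVP in the gas phase and a barrier is counted from the separated molecules, unless something else is named. On those terms the step needs a 23.6 kcal/mol barrier at ωB97M-V/def2-TZVP//B3LYP-D3(BJ)/def2-SVP in the gas phase, in electronic energy, above the separated molecules.

The two partners can also sit together as a complex, and that gives the count a second starting point. From there the same saddle point means a 32.4 kcal/mol barrier at ωB97M-V/def2-TZVP//B3LYP-D3(BJ)/def2-SVP in the gas phase, in electronic energy, above the complex of the two partners.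

The method that produced the geometries has its own gap between these two zeros. Counted from the complex of the two partners the barrier in electronic energy at B3LYP-D3(BJ)/def2-SVP in the gas phase is 11.5 kcal/mol higher than counted from the separated molecules. The depth of the complex is no sharp number here: in a double-zeta basis close partners borrow each other's basis functions, and that lowers both the complex and the transition state by a few kcal/mol against the separated molecules.

Now keep the structures and change the method. In the calculation, on the geometries optimised at B3LYP-D3(BJ)/def2-SVP, the saddle point's and those of the minima on both sides, the barrier in electronic energy above the separated molecules in the gas phase comes to 19.5 kcal/mol at B3LYP-D3(BJ)/def2-SVP, 24.7 kcal/mol at M06-2X/6-311+G(d,p), 28.2 kcal/mol at M06-2X/def2-TZVP, 22.0 kcal/mol at PBE0-D3(BJ)/def2-TZVP and 23.6 kcal/mol at ωB97M-V/def2-TZVP.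

Each of the other methods can be set against the one that made the geometries. Take the two M06-2X entries as a pair. Set against B3LYP-D3(BJ)/def2-SVP, M06-2X/6-311+G(d,p)//B3LYP-D3(BJ)/def2-SVP raises the barrier, counted from the separated molecules, by 5.2 kcal/mol; both barriers are in electronic energy in the gas phase. Set against B3LYP-D3(BJ)/def2-SVP, M06-2X/def2-TZVP//B3LYP-D3(BJ)/def2-SVP raises the barrier, counted from the separated molecules, by 8.7 kcal/mol; both barriers are in electronic energy in the gas phase. The remaining hybrid method comes next. Set against B3LYP-D3(BJ)/def2-SVP, PBE0-D3(BJ)/def2-TZVP//B3LYP-D3(BJ)/def2-SVP raises the barrier, counted from the separated molecules, by 2.5 kcal/mol; both barriers are in electronic energy in the gas phase.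

The surroundings are the final thing to vary, with two continuum models for each of two solvents. At B3LYP-D3(BJ)/def2-SVP, in electronic energy, a conductor-like polarizable continuum model of acetonitrile in place of the gas phase raises the barrier, counted from the separated molecules, by 1.3 kcal/mol. At B3LYP-D3(BJ)/def2-SVP, in electronic energy, the SMD (solvation model based on density) continuum model of acetonitrile in place of the gas phase moves the barrier, counted from the separated molecules, by 0.1 kcal/mol: the two values count as about the same. The second solvent gets the same treatment. At B3LYP-D3(BJ)/def2-SVP, in electronic energy, a conductor-like polarizable continuum model of toluene in place of the gas phase moves the barrier, counted from the separated molecules, by 0.8 kcal/mol: the two values count as about the same. At B3LYP-D3(BJ)/def2-SVP, in electronic energy, the SMD (solvation model based on density) continuum model of toluene in place of the gas phase moves the barrier, counted from the separated molecules, by 0.1 kcal/mol: the two values count as about the same.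

Where does the step lead once the ring has closed? The geometry method gives a reaction energy of -16.4 kcal/mol at B3LYP-D3(BJ)/def2-SVP in the gas phase, in electronic energy, between the minima at the two ends of the path. The step shows a reaction energy of -21.3 kcal/mol at ωB97M-V/def2-TZVP//B3LYP-D3(BJ)/def2-SVP in the gas phase, in electronic energy, between the minima at the two ends of the path.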